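How high is the barrier when one aromatic ring has to swing past its neighbour? I'll start from the drawings and work forward. In each the step is the passage of two joined aromatic rings through one plane. The set below gives a good spread of ring types around that axis. The origin of the energies and coordinates is OrbMol v2 (a neural network potential).

First comes compound P, `c1c(c(NC(C[S:4][c:6]2oc[n:7][c:5]2-[c:8]2[c:1](cc(c[cH:3]2)C)Cl)=O)ccc1-c1ccc(cc1)CC(=O)O)Cl`. An oxazole ring is bonded through C5 to C8 of a benzene ring, and that benzene ring carries a methyl group opposite C8. The sulfur leads through a methylene and an amide to a biaryl tail ending in an acetic acid group. Next to the axis of compound P, C6 bears a sulfur substituent, N7 is bare, C1 bears a chlorine and C3 bears a hydrogen.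

Next comes compound Q, `c1ccc(c(c1)F)NC(C[S:16][c:15]1[c:9](-[c:14]2[cH:12]ccc[c:11]2Cl)[n:10]ccn1)=O`. Here a pyrazine ring is bonded through C9 to C14 of a benzene ring. The sulfur leads through a methylene and an amide to a fluorophenyl ring. Around C9-C14 of compound Q, N10 is bare, C15 bears a sulfur substituent, C12 bears a hydrogen and C11 bears a chlorine.

Last comes compound R, `c1(c[cH:18][c:19](-[n:21]2[c:23]([S:27]C(C)C)n[n:24][c:20]2[CH2:22]CC[OH:26])[c:25](Cl)c1)Cl`. A triazole ring is bonded through N21 to C19 of a benzene ring, which holds a second chlorine further round. The sulfur carries an isopropyl group, and the chain starting at C22 ends in a hydroxyl group whose hydrogen is H26. Next to the axis of compound R, C23 bears a sulfur substituent, C20 bears a methylene carbon, C25 bears a chlorine and C18 bears a hydrogen.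

How do the barriers rank? Walk each molecule up to the top first.

In the flat form of compound P C6 lines up with C3, and N7 with C1. The angle between the two ring planes of compound P is about 55° in the form it leaves, 19° at the saddle point and about 60° in the form it reaches. On the edge where C6 of compound P faces C3, the closest contact at the transition state is S4···H3 at 2.59 Å.

In the flat form of compound Q C15 lines up with C12, and N10 with C11. The twist of one ring against the other of compound Q is about 75° in the form it leaves, 1° at the saddle and about 80° in the form it reaches. At the saddle point, where C15 of compound Q meets C12, S16···H12 is down to 2.19 Å.

In the flat form of compound R C23 lines up with C18, and C20 with C25. The twist of one ring against the other of compound R goes from about 80° in the form it leaves to 1° in the transition state and to about 80° in the form it reaches. At the saddle point, where C23 of compound R meets C18, S27···H18 is down to 2.08 Å.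

Barriers start from the starting form, in gas-phase electronic energy. The computation returns a barrier of 8.6 kcal/mol for compound P and a barrier of 14.7 kcal/mol for compound Q. The last path passes through a saddle point 31.6 kcal/mol above the start for compound R. One starting conformer of each molecule was followed. The end of compound P lies at 0.5 kcal/mol against the start, which counts as level. The end minus the start of compound Q is 0.5 kcal/mol, too little to call one the lower. Ranked by rising barrier: compound P, compound Q, compound R. A turn about C20-C22 of compound R comes with the motion. The distance H26···N24 of compound R is 2.2 Å in the form it leaves, 2.1 Å at the transition state and 4.3 Å in the form it reaches. Counted from the start, the final form of compound R is 4.1 kcal/mol higher. These are different molecules, so a gap in barrier need not come from the axis alone. One caveat about the paths belongs in my notes. Each molecule has one located saddle point here, and others may exist. One last line covers the numbers themselves. The potential was built to copy ωB97M-V in def2-TZVPD.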